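The first thought on seeing the structures goes to an aldehyde carbonyl group meeting a bromine-bearing chain of four carbons: `Br[C:7]([CH:9]=[CH2:3])=[CH2:8].O=[N+]([O-])c1cccc(C[CH:4]=[O:5])c1>>O=[N+]([O-])c1cccc(C[C@H:4]2[CH2:3][CH:9]=[C:7](Br)[CH2:8][O:5]2)c1`. As drawn, from left to right, this step is a hetero-Diels-Alder reaction of a diene with a heterodienophile. Partner A is `[CH2:3]=[CH:9][C:7](=[CH2:8])Br`, which bears C3, C7, C8 and C9, and partner B is `[O:5]=[CH:4]Cc1cccc([N+](=O)[O-])c1`, which bears C4 and O5. In partner A, C7 carries the bromine and stands between C8 and C9, and C9 continues to C3, so the two terminal methylene carbons are C3 and C8. Partner B holds the aldehyde group, with C4 double-bonded to O5, and C4 is joined through a methylene group to a benzene ring with a nitro group in the meta position. In the drawn product a ring of six atoms runs through C4, C3, C9, C7, C8 and O5, and the bromine stays on C7. Two bonds form, C3-C4 and C8-O5. C9-C7 rises to a double bond, while C3-C9, C7-C8 and C4-O5 each drop to a single bond.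

From these structures the forecaster reasoned that partner B should be a poor reaction partner. It reasoned that the carbonyl group would lack conjugation to a strong acceptor. The forecaster thought that a lone bromine on partner A would push neither molecule strongly toward the other. The forecaster expected the barrier to stand above that of a carbon-carbon reaction with an activated alkene, and it judged that the absence of a Lewis acid would keep the barrier up. The forecaster expected the two forming bonds to be unequal. It reasoned that C4 would act as the electrophilic end and that C3 would act as the nucleophilic end. The forecaster concluded that C3-C4 should be the advanced bond at the transition state, while C8-O5 should still stand long. The forecaster inferred that the nitro group would be too remote to alter this. The forecaster concluded that one advanced bond and one lagging bond would place the transition state midway along the path.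

The computed route can now be followed. In the calculation the path has a single stage, and the saddle point carries a single imaginary frequency of 551i cm-1. The saddle point is exo, with its reacting atoms in a ring of six. For the energies, what follows is electronic energy at B3LYP-D3(BJ)/def2-TZVP on geometries from B3LYP-D3(BJ)/def2-SVP in the gas phase, with each barrier counted from the separated molecules, wherever nothing else is named. Overall the step carries a reaction energy of -23.0 kcal/mol between the separate, relaxed molecules of the two sides, in electronic energy at B3LYP-D3(BJ)/def2-TZVP//B3LYP-D3(BJ)/def2-SVP in the gas phase. The height of the saddle point comes next, evaluated with several methods. Keeping the structures of the saddle point and of the minima on both sides as B3LYP-D3(BJ)/def2-SVP gave them, the barrier in electronic energy above the separated molecules in the gas phase is 19.4 kcal/mol at B3LYP-D3(BJ)/def2-SVP, 27.0 kcal/mol at B3LYP/6-31G(d), 17.7 kcal/mol at PBE0-D3(BJ)/def2-SVP, 22.8 kcal/mol at ωB97X-D/def2-SVP and 23.3 kcal/mol at B3LYP-D3(BJ)/def2-TZVP. The blind forecast of 27.0 kcal/mol for the barrier in electronic energy above the separated molecules at B3LYP-D3(BJ)/def2-TZVP//B3LYP-D3(BJ)/def2-SVP in the gas phase proved 3.7 kcal/mol too high.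

That climb can be followed partner by partner. Reshaping each molecule has its price: the electronic distortion energy of partner A at B3LYP-D3(BJ)/def2-SVP in the gas phase, 26.4 kcal/mol, is larger than that of partner B, 14.4 kcal/mol. Against it stands an electronic interaction energy of -21.3 kcal/mol between the two distorted partners at the transition state at B3LYP-D3(BJ)/def2-SVP in the gas phase. The frontier orbitals give a second view of the pair. The gap from the HOMO of partner A to the LUMO of partner B at B3LYP-D3(BJ)/def2-SVP, 4.2 eV, is smaller than the gap from the HOMO of partner B to the LUMO of partner A at B3LYP-D3(BJ)/def2-SVP, 6.1 eV.

Attention then turns to the atoms of the new bonds. The product holds C3-C4 measuring 1.53 Å at the product end of the path, and the saddle point has C3-C4 measuring 2.06 Å at the transition state. The forecast of 2.05 Å for C3-C4 proved 0.01 Å too short, which counts as a hit. The other end of partner A closes to C8-O5 measuring 1.41 Å at the product end of the path, and the saddle point has C8-O5 measuring 2.03 Å at the transition state. The forecast of 2.38 Å for C8-O5 proved 0.35 Å too long.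

Electrons and bond orders describe the same saddle point from another side. The charges are IAO charges and the bond orders are of Wiberg's kind, in the IAO basis, at B3LYP-D3(BJ)/def2-SVP. Partner A has given up 0.20 e of charge at the transition state, and partner B has taken up 0.20 e of charge at the transition state. The terminal carbon of the new carbon-oxygen bond shows a charge of -0.28 e on C8 at the reactant end of the path and then a charge of -0.13 e on C8 at the transition state. The carbonyl oxygen shows a charge of -0.38 e on O5 at the reactant end of the path and then a charge of -0.44 e on O5 at the transition state. Within the chain of partner A the optimised structure has C9-C7 with a bond order of 1.39, C3-C9 with a bond order of 1.42 and C7-C8 with a bond order of 1.46. The carbonyl group of partner B has C4-O5 with a bond order of 1.44. For the new bonds, the bond order of C8-O5 at the transition state, 0.36, is smaller than that of C3-C4, 0.46. C3-C4 has covered 47% of the way to its product bond order at the transition state, and C8-O5 has covered 37% of the way to its product bond order. In the imaginary mode the motion divides as well: C3-C4 makes up 61% of the stretching of the two forming bonds in the imaginary mode, and C8-O5 makes up 39% of the stretching of the two forming bonds in the imaginary mode. On average the two forming bonds stand at 42% of their change in bond order at the transition state. As to the place of the saddle point along the path, the blind forecast that the transition state would be central holds: the transition state is central. On the same geometries the more reliable ωB97M-V/def2-TZVP gives this step a barrier of 25.5 kcal/mol and a reaction energy of -30.2 kcal/mol.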